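Groups at the reacting atoms first, read off the drawing: `C[C:8](=[CH:4][CH-:10][N+:9](CC#N)=[CH2:7])[CH3:3]>>C[C:8](/[CH:4]=[CH:10]\[N:9](CC#N)[CH3:7])=[CH2:3]`.

The step drawn here, read from left to right, is a [1,6] shift of hydrogen from a methyl group, cis to the dipole on the far carbon of the vinyl group, to the methylene end of a vinyl azomethine ylide, giving an N-methyl-1-aminodiene.

Left side: the ylide `[CH2:7]=[N+:9]([CH-:10][CH:4]=[C:8](C)[CH3:3])CC#N`, one molecule, neutral overall, with a positive formal charge on N9 and a negative formal charge on C10. C7 is the methylene end, and N9 carries a cyanomethyl arm, with the cyano group one carbon out from the nitrogen. C3 is the methyl carbon that holds H3, and C8 carries a second, unlabelled methyl group. Right side: the aminodiene `[CH2:3]=[C:8](C)/[CH:4]=[CH:10]\[N:9]([CH3:7])CC#N`, also one molecule, with no formal charges anywhere, and drawn cis across C4-C10, with C8 and N9 on the same side. C3 and C7 are the two ends of the chain C3, C8, C4, C10, N9, C7, six atoms counted along it. One new bond: H3-C7 forms, which leaves a methyl group on N9. One bond is lost: H3-C3 breaks, which leaves C3 as the terminal methylene of the diene. The rest is a reshuffling of the drawn bonds along the chain: C3-C8 rises to a double bond, C4-C10 rises to a double bond, C8-C4 drops to a single bond, and N9-C7 drops to a single bond.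

Both reaction energies are differences between the reactant and the product, each at its lowest located minimum, product side less reactant side; in this class one molecule becomes another; everything here is at B3LYP-D3(BJ)/def2-SVP in the gas phase, the geometries and harmonic frequencies too; each species counts as an ideal gas at 1 atm, 298.15 K; what is called the entropy term is minus the temperature times the change of entropy: plus where entropy is lost, minus where it is gained. This step's reaction energy: -22.4 kcal/mol in electronic energy, -20.5 kcal/mol in free energy; the correction is +1.9 kcal/mol. +1.0 kcal/mol is the entropy term by itself: with the count of molecules unchanged, translation carries over and rotation nearly so; what is left of the correction, +0.9 kcal/mol, is zero-point energy and thermal enthalpy. Whatever the class, over 17,607 computed steps in which one molecule becomes another, the largest with 26 non-hydrogen atoms, the median correction is +0.1 kcal/mol, four in five from -1.6 kcal/mol to +3.1 kcal/mol; a step of an unknown class can go by the rule by the count of molecules: its electronic reaction energy alone, with a margin of 3.0 kcal/mol. Counting this class alone, 127 steps give a median correction of +1.4 kcal/mol, four in five between +0.3 kcal/mol and +2.5 kcal/mol; this step lies inside that range. The reaction energy in free energy of a further step of this class is estimated as its electronic reaction energy plus 1.4 kcal/mol, the margin being 1.1 kcal/mol, and at least four in five of the counted corrections lie that near the median; the margins told here describe the correction's spread, not the reaction energy's accuracy; 1.1 kcal/mol on a median correction of 1.4 kcal/mol: more than half: what the class adds for a further step is the direction of the correction more than a number. On this step the rule by the count of molecules adds nothing: -22.4 kcal/mol against -20.5 kcal/mol computed, 1.9 kcal/mol apart, inside the count's margin of 3.0 kcal/mol. With the class known, -22.4 kcal/mol plus 1.4 kcal/mol comes to -21.0 kcal/mol, which leaves 0.5 kcal/mol to the computed -20.5 kcal/mol, inside the class's margin of 1.1 kcal/mol; on this step the class's rule is the closer of the two.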